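The forecaster thought of the three-membered ring in `C[C@:9]1([C@@H:3](C)[OH:7])O[CH2:2]1` and of the hydroxyl oxygen that would have to move to reach `C/[C:9](O[CH2:2][OH:7])=[CH:3]\C`.

I stop there and read the drawing myself. C9 is a ring carbon. It bears a methyl group, the ring oxygen, C2 and C3. C2 is the methylene end of the ring. C3 bears a methyl group, a hydrogen and the hydroxyl oxygen O7. On the product side the ring is gone. C2 is now bonded to the old ring oxygen and to O7. O7 still has its hydrogen. C9 keeps its methyl group and the old ring oxygen. C3 keeps its methyl group and its hydrogen.

Now I list the changes. C9-C2 breaks. C3-O7 breaks. C2-O7 forms. C9-C3 rises to a double bond. The ring oxygen stays bonded to both C9 and C2.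

Next comes the forecaster's path. The forecaster reasoned that these changes would be coupled in one concerted event. The forecaster pictured a four-membered cyclic transition state. It expected O7 to make a formal shift across the carbon framework, from C3 to C2. It expected the ring oxygen to push a lone pair toward C9 during the stretch of C9-C2. The methyl groups on C9 and C3 should ease the developing double bond somewhat. The forecaster judged that the cramped arrangement would be costly. It reasoned that a carbon-carbon bond and a carbon-oxygen bond would have to be cleaved at once. The forecaster argued that the gas phase would give no stabilization to zwitterionic character. The forecaster expected a barrier above those of ordinary openings of such a ring.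

The forecaster reasoned that opening the ring and forming the enol ether would make the process roughly thermoneutral to mildly exothermic. It concluded that the transition state should sit near the middle of the path. C3-O7 should be substantially broken by then. C2-O7 should be partly formed. The forecaster assumed that similar lengths for the two carbon-oxygen bonds would mark a central transition state.

I leave the expectations and take the geometry, one bond at a time. I begin with the bond that O7 must give up. The reactant has C3-O7 measuring 1.41 Å at the reactant end of the path. Moving along the path, I find C3-O7 measuring 1.61 Å at the transition state. The forecast of 1.95 Å for C3-O7 is 0.34 Å longer than the calculated value.

Now the new bond at O7. The product has C2-O7 measuring 1.39 Å at the product end of the path. Going back along the path, I find C2-O7 measuring 2.06 Å at the transition state. The forecast of 2.05 Å for C2-O7 is 0.01 Å shorter than the calculated value and counts as a hit.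

That leaves the ring bond itself. The ring starts with C9-C2 measuring 1.47 Å at the reactant end of the path. The saddle point has C9-C2 measuring 2.18 Å at the transition state.

Lengths give me no common measure of progress, so I turn to bond orders. Bond orders are Wiberg bond orders in the IAO basis and charges are IAO charges, at B3LYP-D3(BJ)/def2-SVP. The saddle point carries a C2-O7 bond order of 0.34 at the transition state, a C9-C2 bond order of 0.23 and a C3-O7 bond order of 0.69. The link between C9 and C3 shows a C9-C3 bond order of 1.21. The bond order of C3-O7 at the transition state, 0.69, is larger than that of C9-C2, 0.23.

I convert these into progress, bond by bond. C9-C2 has made 77% of its change in bond order at the transition state. For the new bond, C2-O7 has made 33% of its change in bond order. For the bond that O7 gives up, C3-O7 has made 30% of its change in bond order. C2-O7 and C3-O7 are about equally far along at the transition state. At the transition state, C9-C2 is further along than C2-O7. On average the three forming and breaking bonds stand at 47% of their change in bond order at the transition state. I also write down a synchronicity of 0.68 at the transition state. What does the path look like as a whole? The path has a single stage. And where on it does the saddle point stand? The blind forecast that the transition state would be central holds: the transition state is central.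

One question remains: how high is the climb? Barriers are counted from the minimum at the reactant end of the path; unless something else is named they are given in electronic energy, in the gas phase, at ωB97M-V/def2-TZVP//B3LYP-D3(BJ)/def2-SVP. I settle the two ends of the path and then go to the top. For the overall step I write down a reaction energy in electronic energy between the minima at the two ends of the path at ωB97M-V/def2-TZVP//B3LYP-D3(BJ)/def2-SVP in the gas phase that comes to -6.3 kcal/mol. Now the saddle point. With the saddle point and the minima on both sides kept as optimised at B3LYP-D3(BJ)/def2-SVP, the barrier in electronic energy above the minimum at the reactant end of the path in the gas phase comes to 77.4 kcal/mol at B3LYP-D3(BJ)/def2-SVP, 88.3 kcal/mol at M06-2X/def2-TZVP and 83.8 kcal/mol at ωB97M-V/def2-TZVP. The blind forecast of 58.0 kcal/mol for the barrier in electronic energy above the minimum at the reactant end of the path at ωB97M-V/def2-TZVP//B3LYP-D3(BJ)/def2-SVP in the gas phase lies 25.8 kcal/mol under the calculated value.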